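`CO[C:5]1=[C:7](O[Si](C)(C)C)[CH2:3][O:8][C:1](=O)[CH2:4]1`

What happens to the loss of carbon dioxide from this six-membered ring when the propyl group on C7 is replaced by a trimethylsiloxy group?

Start with what both reactions share. Each begins with a six-membered ring of C1, C4, C5, C7, C3 and O8, with a carbonyl group on C1, a methoxy group on C5 and a double bond between C5 and C7. In each, C4-C1 breaks and C3-O8 breaks, and C1 leaves with O8 as carbon dioxide. Left behind is an open chain of four carbons: C4, C5, C7 and C3. C4-C5 rises to a double bond, C7-C3 rises to a double bond, and C5-C7 drops to a single bond. O8-C1 rises to a double bond in the departing molecule.

The one difference is the group on C7. The trimethylsiloxy member starts from `CO[C:5]1=[C:7](O[Si](C)(C)C)[CH2:3][O:8][C:1](=O)[CH2:4]1`, the propyl member from `CCC[C:7]1=[C:5](OC)[CH2:4][C:1](=O)[O:8][CH2:3]1`. C7 gains no neighbour and loses none, yet it is bonded directly to C3, an atom that loses a bond. That leaves three open questions. What does the group do to the barrier? What does it do at the transition state, bond by bond? Where does each step end?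

A word on the energies: what follows is electronic energy at ωB97M-V/def2-TZVP on geometries from B3LYP-D3(BJ)/def2-SVP in the gas phase wherever nothing else is named, with each barrier counted from the reactant at its lowest located minimum. Computed for this pair, from the propyl member to the trimethylsiloxy member the barrier in electronic energy above the reactant at its lowest located minimum at ωB97M-V/def2-TZVP//B3LYP-D3(BJ)/def2-SVP in the gas phase goes up by 1.2 kcal/mol, from 33.6 kcal/mol to 34.8 kcal/mol.

On to the transition state of each member. The charges are IAO charges and the bond orders are of Wiberg's kind, in the IAO basis, at B3LYP-D3(BJ)/def2-SVP. The group stands on C7, and C7 is bonded to C3. The bond to examine is then C3-O8, with C4-C1 as its partner. Taking the members in turn, C3-O8 is further along than C4-C1 at the transition state of the propyl member, and C3-O8 is further along than C4-C1 at the transition state of the trimethylsiloxy member. Placed along the path, the transition state is central in both members. Setting the two structures side by side, the two members are about the same in the share of its change in bond order that C4-C1 has made, the share of its change in bond order that C3-O8 has made, the charge on C4, the charge on O8 and the charge on C1, all at the transition state.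

Now C3, the carbon bonded to C7. The charge on C3 at the transition state of the propyl member, -0.11 e, is more positive than that at the transition state of the trimethylsiloxy member, -0.14 e.

Past the saddle point, the two sides separate into the open chain and carbon dioxide. In the calculation, the reaction energy in electronic energy between the separate, relaxed molecules of the two sides at ωB97M-V/def2-TZVP//B3LYP-D3(BJ)/def2-SVP in the gas phase for the propyl member, -0.8 kcal/mol, is higher than that for the trimethylsiloxy member, -3.5 kcal/mol.

For a second view of the two barriers, the barrier in electronic energy above the reactant at its lowest located minimum at B3LYP-D3(BJ)/def2-SVP in the gas phase for the propyl member, 29.4 kcal/mol, and that for the trimethylsiloxy member, 30.3 kcal/mol, are about the same.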